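Note to self, start from the drawing: `Br[C:1]([CH:6]=[CH2:7])=[CH2:9].FC(F)C[CH:4]=[O:3]>>FC(F)C[C@@H:4]1[CH2:7][CH:6]=[C:1](Br)[CH2:9][O:3]1`. Bromine sits on C1, an inner carbon of the diene chain, joined by a double bond to the methylene end C9 and by a single bond to C6. C6 carries its own double bond to the methylene end C7. On the other molecule, C4 is the aldehyde carbon, double-bonded to O3, and one methylene links C4 to a difluoromethyl group.

As drawn, from left to right, this step is a hetero-Diels-Alder reaction of a diene with a heterodienophile.

Two new bonds: C7-C4 forms and C9-O3 forms. C6-C1 rises to a double bond. C7-C6 drops to a single bond, C1-C9 drops to a single bond, and C4-O3 drops to a single bond. The product is a six-membered ring with bromine on C1 and the side chain on C4. The transition state is endo, and its reacting atoms form a ring of six.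

From the structures alone, how high should the climb be? The forecaster reasoned that bromine on C1 would drain electron density from the diene and raise the barrier. The difluoromethyl group should pull on the carbonyl and offset part of that. The forecaster judged that trading a carbonyl pi bond for a carbon-oxygen sigma bond would pay less than the all-carbon case. It expected some stabilization from oxygen conjugation with the ring, a mistake, since in the product O3 sits between two saturated carbons and cannot conjugate with the double bond. The forecaster concluded that the step would be exothermic.

Before any energy: unless the sentence names something else, read every energy as electronic energy at ωB97M-V/def2-TZVP on geometries from B3LYP-D3(BJ)/def2-SVP in the gas phase and every barrier as measured from the separated molecules. The saddle point stands at a barrier that comes to 24.8 kcal/mol above the separated molecules, in electronic energy at ωB97M-V/def2-TZVP//B3LYP-D3(BJ)/def2-SVP in the gas phase. The blind forecast of 29.0 kcal/mol for the barrier in electronic energy above the separated molecules at ωB97M-V/def2-TZVP//B3LYP-D3(BJ)/def2-SVP in the gas phase lies 4.2 kcal/mol over the calculated value.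

Kinds of energy next, starting from that bare electronic number. With zero-point energy the count is a barrier that comes to 27.0 kcal/mol above the separated molecules, in electronic energy with zero-point energy at ωB97M-V/def2-TZVP//B3LYP-D3(BJ)/def2-SVP in the gas phase. Enthalpy shows a barrier that comes to 26.2 kcal/mol above the separated molecules, in enthalpy at ωB97M-V/def2-TZVP//B3LYP-D3(BJ)/def2-SVP in the gas phase. Free energy brings a barrier that comes to 40.2 kcal/mol above the separated molecules, in free energy (harmonic, 1 atm) at ωB97M-V/def2-TZVP//B3LYP-D3(BJ)/def2-SVP in the gas phase. In the treatment of low modes after Grimme, each vibration's entropy lies between that of a harmonic oscillator and that of a free rotor, the softer the vibration the closer to the rotor, while zero-point energy and enthalpy stay harmonic. That treatment yields a barrier that comes to 41.1 kcal/mol above the separated molecules, in free energy (low modes after Grimme, 1 atm) at ωB97M-V/def2-TZVP//B3LYP-D3(BJ)/def2-SVP in the gas phase. Switching the standard state gives a barrier that comes to 38.3 kcal/mol above the separated molecules, in free energy (harmonic, 1 M) at ωB97M-V/def2-TZVP//B3LYP-D3(BJ)/def2-SVP in the gas phase. The low-mode case then has a barrier that comes to 39.2 kcal/mol above the separated molecules, in free energy (low modes after Grimme, 1 M) at ωB97M-V/def2-TZVP//B3LYP-D3(BJ)/def2-SVP in the gas phase.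

Now the other zero, the complex of the two partners. Counted from there, the electronic number is a barrier that comes to 28.0 kcal/mol above the complex of the two partners, in electronic energy at ωB97M-V/def2-TZVP//B3LYP-D3(BJ)/def2-SVP in the gas phase. The low-mode count from that zero is a barrier that comes to 31.4 kcal/mol above the complex of the two partners, in free energy (low modes after Grimme, 1 M) at ωB97M-V/def2-TZVP//B3LYP-D3(BJ)/def2-SVP in the gas phase.

A word on the gap between the two zeros. Counted from the complex of the two partners the barrier in electronic energy at B3LYP-D3(BJ)/def2-SVP in the gas phase is 4.6 kcal/mol higher than counted from the separated molecules. Keep basis-set superposition in mind: with a double-zeta basis, partners that sit close use each other's basis functions, so the complex and the saddle point both come out a few kcal/mol too low relative to the separated molecules.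

Where the step leads. The path ends with a -25.9 kcal/mol reaction energy between the minima at the two ends of the path, in electronic energy at ωB97M-V/def2-TZVP//B3LYP-D3(BJ)/def2-SVP in the gas phase. The calculation also reports a -24.4 kcal/mol reaction energy between the minima at the two ends of the path, in electronic energy at B3LYP-D3(BJ)/def2-SVP in the gas phase. The two sides as separate molecules give a -31.2 kcal/mol reaction energy between the separate, relaxed molecules of the two sides, in electronic energy at ωB97M-V/def2-TZVP//B3LYP-D3(BJ)/def2-SVP in the gas phase. The blind forecast of -21.0 kcal/mol for the reaction energy in electronic energy between the separate, relaxed molecules of the two sides at ωB97M-V/def2-TZVP//B3LYP-D3(BJ)/def2-SVP in the gas phase lies 10.2 kcal/mol over the calculated value.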